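The forecaster thought of a sigmatropic shift when it met this allyl ether of a benzene ring. The starting ether is `[CH2:11]=[CH:8][CH2:10][O:5][c:7]1[cH:2][cH:3][cH:9]c(C(F)(F)C(F)(F)F)c1`: O5 sits on the ring carbon C7, and the allyl chain runs from O5 through C10 and C8 to C11. The ring carbon C2 stands next to C7, and the pentafluoroethyl group sits on the ring carbon para to C2. The product is `[CH2:10]=[CH:8][CH2:11][C@H:2]1[CH:3]=[CH:9]C(C(F)(F)C(F)(F)F)=C[C:7]1=[O:5]`. There C2-C11 forms and O5-C10 breaks. C7-O5 gains double-bond character, C2-C7 drops to a single bond, C10-C8 rises to a double bond and C8-C11 drops to a single bond. Inside the ring, C2-C3 drops to a single bond and C3-C9 rises to a double bond. The transition state in question is a boat: C2, C7, O5, C10, C8 and C11 form its ring of six, and C3 and C9 lie outside that ring.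

The forecaster reasoned that this shift would have to pay for giving up the intact benzene ring. It assumed that the boat arrangement would suffer from eclipsing and from poorer overlap between the two terminal orbitals. It judged that a boat path would therefore cost extra. The pentafluoroethyl group was thought to pull density out of the ring. That pull should make C2 slightly less nucleophilic and should slightly disfavour the new bond, while it should also help carry the negative charge building on the oxygen fragment. The forecaster concluded that these two effects would roughly cancel.

For the shape of the saddle, the forecaster pictured a dissociative transition state. O5-C10 should be well stretched, and C2-C11 should still be long. The forecaster reasoned that the boat would loosen both bonds slightly. The forecaster concluded that the transition state would be central, neither early nor late.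

Now for the height of the climb: what follows is free energy (low modes after Grimme, 1 atm) at ωB97M-V/def2-TZVP on geometries from B3LYP-D3(BJ)/def2-SVP in the gas phase wherever nothing else is named, with each barrier counted from the minimum at the reactant end of the path. In the calculation, the barrier in free energy (low modes after Grimme, 1 atm) above the minimum at the reactant end of the path in the gas phase, always with the saddle point and the minima on both sides as optimised at B3LYP-D3(BJ)/def2-SVP, comes to 36.6 kcal/mol at B3LYP-D3(BJ)/def2-SVP, 45.8 kcal/mol at M06-2X/6-31G(d), 45.1 kcal/mol at ωB97X-D/def2-SVP, 43.4 kcal/mol at ωB97X-D/def2-TZVP and 43.7 kcal/mol at ωB97M-V/def2-TZVP. The blind forecast of 36.0 kcal/mol for the barrier in free energy (low modes after Grimme, 1 atm) above the minimum at the reactant end of the path at ωB97M-V/def2-TZVP//B3LYP-D3(BJ)/def2-SVP in the gas phase was 7.7 kcal/mol too low. The computed step from ether to cyclohexadienone carries a reaction energy in free energy (low modes after Grimme, 1 atm) between the minima at the two ends of the path at ωB97M-V/def2-TZVP//B3LYP-D3(BJ)/def2-SVP in the gas phase that comes to 10.0 kcal/mol.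

How far has the old ether link opened at the top of the climb? For the link that has to break, the path has O5-C10 measuring 1.42 Å at the reactant end of the path and then O5-C10 measuring 2.25 Å at the transition state. The forecast of 2.04 Å for O5-C10 was 0.21 Å too short. And how close has the allyl terminus come to the ring? For the new bond, the optimised structure has C2-C11 measuring 2.26 Å. The forecast of 2.28 Å for C2-C11 was 0.02 Å too long, which counts as a hit. From there the new bond settles with C2-C11 measuring 1.56 Å at the product end of the path.

Lengths alone give only part of the view of the six atoms in motion. Next come the bond orders, and by bond order is meant the Wiberg bond order in the IAO basis, by charge the IAO charge, at B3LYP-D3(BJ)/def2-SVP. The two bonds that are made and broken stand with C2-C11 with a bond order of 0.35 at the transition state and O5-C10 with a bond order of 0.23. Around the oxygen, the chain has C7-O5 with a bond order of 1.49 and C10-C8 with a bond order of 1.55. The remaining two bonds of the ring of six come with C2-C7 with a bond order of 1.17 and C8-C11 with a bond order of 1.41. The two ring bonds outside it have C2-C3 with a bond order of 1.27 and C3-C9 with a bond order of 1.57.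

The two ends of the allyl chain carry charges worth a look. The oxygen-bound carbon of the chain comes with C10 with a charge of -0.04 e at the reactant end of the path, then C10 with a charge of -0.16 e at the transition state. The terminal alkene carbon comes with C11 with a charge of -0.28 e at the reactant end of the path, then C11 with a charge of -0.20 e at the transition state.

What remains is the look of the transition state along the whole path. The path has a single stage. How far along is each of the two main bonds? C2-C11 has made 37% of its change in bond order at the transition state, and O5-C10 has made 76% of its change in bond order. On average the two forming and breaking bonds stand at 56% of their change in bond order. The blind forecast that the transition state would be central holds: the transition state is central.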